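At the reactant end of the path stands `CN(C)C(=O)[CH2:2][C:3](=O)[N:1]=[N+:7]=[N-:8]`, with every bond still as drawn. The carbonyl carbon C3 carries the methylene carbon C2 on one side and the nitrogen N1 on the other. N1 is the inner end of an azide chain that runs on through N7 to N8. On the other side of C2 sits the dimethylamide group, which appears unchanged in the product.

The products are `CN(C)C(=O)[CH2:2][N:1]=[C:3]=O` and `[N:7]#[N:8]`. Reading one side against the other gives the list of changes. N1-N7 breaks, and N7 and N8 depart as dinitrogen. C2-C3 breaks. C2-N1 forms, so the methylene carbon moves from the carbonyl carbon to the nitrogen beside it. C3-N1 rises to a double bond, and N7-N8 to a triple bond.

That leaves open questions. Does the dinitrogen leave while the methylene carbon migrates, or does one event precede the other? Where on the path does the transition state lie? How high is it?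

The sequence comes up for answer now, and it needs a measure of how far a bond has come: by bond order is meant the Wiberg bond order in the IAO basis. As for the departure of dinitrogen and the arrival of carbon at nitrogen, along the path N1-N7 changes before C2-N1. For the bond that the migrating carbon gives up, along the path C2-C3 lags behind N1-N7.

Where is the top of the path? In the calculation the transition state comes at 25% of the stretch of the path in which the bonds change.

How high is that top? A convention for the energies is needed here: what follows is electronic energy at B3LYP-D3(BJ)/def2-SVP in the gas phase wherever nothing else is named, with each barrier counted from the minimum at the reactant end of the path. The climb from the acyl azide comes out as a barrier of 35.4 kcal/mol in electronic energy above the minimum at the reactant end of the path at B3LYP-D3(BJ)/def2-SVP in the gas phase. A second treatment on the same geometries gives a barrier of 28.2 kcal/mol in electronic energy above the minimum at the reactant end of the path at ωB97M-V/def2-TZVP//B3LYP-D3(BJ)/def2-SVP in the gas phase.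

Beyond the top, the thing to look at is the methylene carbon, which stands between its old partner C3 and its new partner N1, and beside it the distance from N1 to the departing N7. The computed path shows that at 48% of the stretch of the path in which the bonds change the electronic energy at B3LYP-D3(BJ)/def2-SVP in the gas phase is 23.8 kcal/mol above the minimum at the reactant end of the path, with C2-N1 at 1.97 Å (bond order 0.44), C2-C3 at 1.75 Å (0.47), N1-N7 at 2.19 Å (0.08).

What remains is the product end. There the eye goes to the same three contacts again: whether C2 has settled on N1, what is left between C2 and C3, and where the dinitrogen stands relative to N1. In the computed structures at 99% of that stretch the energy is -24.3 kcal/mol, with C2-N1 at 1.51 Å (bond order 0.90), C2-C3 at 2.13 Å (0.06), N1-N7 at 2.78 Å (0.01).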